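`CC(C)(C)O[C:6](=[CH2:9])[CH2:1][S:5][C:2]#[N:4]`

We change one group and keep everything else: on C6 the tert-butoxy member carries a tert-butoxy group where the methyl member carries a methyl group. Let us put the tert-butoxy reaction on the board as drawn, `CC(C)(C)O[C:6](=[CH2:9])[CH2:1][S:5][C:2]#[N:4]>>CC(C)(C)O[C:6]([CH2:9][N:4]=[C:2]=[S:5])=[CH2:1]`, and beside it the methyl reactant `C=C(C)CSC#N` with its product `C=C(C)CN=C=S`.

Now we read the drawing, labels in hand. S5-C1 breaks and N4-C9 forms. C1-C6 rises to a double bond, C6-C9 drops to a single bond, C2-N4 drops from a triple to a double bond, and C2-S5 rises to a double bond. The atoms N4, C2, S5, C1, C6 and C9 form a ring of six atoms at the transition state, with sulfur leaving one end of the three-carbon unit and nitrogen arriving at the other end.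

Where does the varied group sit? No bond to C6 forms or breaks as drawn, yet C6 is bonded to both C1 and C9. The group stands on the middle carbon, one bond away from C1, where sulfur departs, and one bond away from C9, where nitrogen arrives.

That leaves us with open questions. What happens to the barrier when methyl gives way to tert-butoxy? At each transition state, how far has each of the two bonds come? What charge sits on the two carbons beside C6? And where does each step end?

We fix the convention for the energies: unless something else is named, an energy here is an electronic energy at ωB97M-V/def2-TZVP on geometries from B3LYP-D3(BJ)/def2-SVP in the gas phase, and a barrier is counted from the reactant at its lowest located minimum. In the calculation, going from the methyl member to the tert-butoxy member raises the barrier in electronic energy above the reactant at its lowest located minimum at ωB97M-V/def2-TZVP//B3LYP-D3(BJ)/def2-SVP in the gas phase by 3.5 kcal/mol, from 27.4 kcal/mol to 30.9 kcal/mol. We also write down this pair of barriers at the level of the geometries, and the barrier in electronic energy above the reactant at its lowest located minimum at B3LYP-D3(BJ)/def2-SVP in the gas phase for the methyl member, 19.3 kcal/mol, is lower than that for the tert-butoxy member, 22.7 kcal/mol.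

Now we draw the two transition states side by side, and we need a second convention: bond orders are Wiberg bond orders in the IAO basis and charges are IAO charges, at B3LYP-D3(BJ)/def2-SVP. We begin with the bond at C1. Which of S5-C1 and N4-C9 has come further in the methyl member? S5-C1 is further along than N4-C9 at the transition state of the methyl member. Now the other structure on the board: at the transition state of the tert-butoxy member, S5-C1 is further along than N4-C9. Where on the path do the two stand? The transition state is central in both members. Beside these, the two members are about the same in the mean share of their change in bond order that the two forming and breaking bonds have made, the charge on N4, the charge on S5 and the synchronicity, all at the transition state.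

We spend the rest of the board on what differs. Where does each step end? The reaction energy in electronic energy between the separate, relaxed molecules of the two sides at ωB97M-V/def2-TZVP//B3LYP-D3(BJ)/def2-SVP in the gas phase for the methyl member, -3.8 kcal/mol, is higher than that for the tert-butoxy member, -5.2 kcal/mol.

Now we turn to the neighbours of C6 at the transition state. At the carbon that sulfur leaves, the charge on C1 at the transition state of the methyl member, -0.22 e, is more positive than that at the transition state of the tert-butoxy member, -0.25 e. At the carbon that nitrogen reaches, the charge on C9 at the transition state of the methyl member, -0.14 e, is more positive than that at the transition state of the tert-butoxy member, -0.19 e.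

Which charge goes with the barrier in this pair?

In this pair the lower barrier in electronic energy above the reactant at its lowest located minimum at ωB97M-V/def2-TZVP//B3LYP-D3(BJ)/def2-SVP in the gas phase goes with the less negative charge on C9 at the transition state.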